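`O(C)c1cc2[c:10](cn(c(c2cc1OC)=O)-c1cccc(c1)N(C)C)[C:9](=O)[N:5]1[CH2:6][CH2:3][C:2]([CH3:4])([CH3:7])[CH2:8][CH2:1]1`

You asked how the six-membered ring C1-C8-C2-C3-C6-N5 moves in this amide, and what that costs. The ring is bonded through N5 to the carbonyl carbon C9, and C2, opposite N5, carries the methyl groups C4 and C7: `O(C)c1cc2[c:10](cn(c(c2cc1OC)=O)-c1cccc(c1)N(C)C)[C:9](=O)[N:5]1[CH2:6][CH2:3][C:2]([CH3:4])([CH3:7])[CH2:8][CH2:1]1`

No bond forms or breaks: this is a piperidine ring moving out of its chair. C4 on C2 is equatorial and C7 on C2 is axial in the starting chair. The neural network potential OrbMol v2 supplied both geometries and energies.

The forecaster began at N5, an amide nitrogen held nearly planar by conjugation with the carbonyl C9, and reasoned that this spared the ring some torsional strain in the half-chair-like transition region. The familiar all-carbon ring values were therefore shifted slightly down. At C2, axial methyl C7 pressed against the axial hydrogens on C1 and C6, and the forecaster judged that this strain raised the start while twisting partly relieved it, lowering the end form further. Against that, the quaternary centre stiffened the torsions around C8-C2 and C2-C3, as methyl groups gauche to ring carbons had to eclipse on the way through, and the forecaster took the reduction in the barrier to be smaller than the one in the end form. C1 and C6 carried no substituents, which ruled out any strong clash with the carbonyl oxygen or the aromatic core, and the large fused unit was treated mostly as a spectator. The forecaster then committed to a barrier and a twist-boat energy, both a little under the all-carbon values.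

The potential imitates ωB97M-V in def2-TZVPD. The two minima are a chair and a twist-boat. Values are gas-phase electronic energy, measured from the starting minimum, unless said otherwise. The path passes through a saddle point 7.7 kcal/mol above the start in electronic energy, and the same step costs 7.8 kcal/mol as the free energy of activation at 298 K (low modes after Grimme). The path began from a single starting conformer. For the barrier in electronic energy the forecast came to 9.5 kcal/mol, 1.8 kcal/mol too high. The second minimum sits 4.4 kcal/mol above the first in electronic energy, and in free energy at 298 K the end lies at 4.4 kcal/mol against the start. For end minus start in electronic energy the guess came to 4.5 kcal/mol, 0.1 kcal/mol too high. That leaves 3.3 kcal/mol in electronic energy for the reverse step. The ring's puckering amplitude reads 0.59 Å at the transition state, against 0.54 Å in the chair and 0.74 Å in the twist-boat. The total of the bond angles around N5 reads 360° at the saddle point, against about 355° in the chair and about 360° in the twist-boat. At the transition state the twist about C9-N5 (zero when flat) comes to about 10°. The path starts from this chair, which need not be the lower one. Other ways out of this chair, and the other chair, were not computed.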